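`CC(=O)[C:4]1=[CH:8][C@H:2](c2ccccc2)[S:7](=O)(=O)[CH2:6]1>>CC(=O)[C:4](/[CH:8]=[CH:2]/c1ccccc1)=[CH2:6].O=[S:7]=O`

`N#CC[C:4]1=[CH:8][C@H:2](c2ccccc2)[S:7](=O)(=O)[CH2:6]1>>N#CC[C:4](/[CH:8]=[CH:2]/c1ccccc1)=[CH2:6].O=[S:7]=O`

The two reactions drawn here belong to one class: read from left to right, each is a cheletropic loss of sulfur dioxide from a 3-sulfolene to a diene.

What stays the same in the acetyl member and the cyanomethyl member is the ring and everything that happens to it. Each reactant is a five-membered cyclic sulfone with one carbon-carbon double bond in the ring. S7 carries two oxygens and is bonded to C2 and C6. C2 is a stereocentre bearing a phenyl group and one hydrogen, C8 is a ring methine joined to C2 and doubly bonded to C4, and C6 is a methylene that links C4 to S7.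

In both reactions two bonds break, C2-S7 and C6-S7, and S7 leaves with its two oxygens as sulfur dioxide. In the same step, C2-C8 rises to a double bond, C4-C6 rises to a double bond, and C8-C4 drops to a single bond. The carbon chain C6, C4, C8, C2 remains as an open diene, with a methylene end at C6 and the phenyl group on C2, and the C2-C8 double bond is drawn trans.

The one group that is changed stands on C4. In the acetyl member a carbonyl carbon is bonded directly to C4; in the cyanomethyl member it is a methylene carbon bearing the cyano group. C4 itself has no bond to sulfur: it is the neighbour of C6, one of the two carbons that lose theirs. The group stays on C4 in the diene.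

Gaps of 1.0 kcal/mol or less are left uncalled; the zero of both barriers is the reactant at its lowest located minimum; all barriers here are electronic energies in the gas phase; both levels use one set of geometries, optimised at B3LYP-D3(BJ)/def2-SVP.

At B3LYP-D3(BJ)/def2-SVP one finds a barrier of 14.1 kcal/mol for the acetyl member and of 15.5 kcal/mol for the cyanomethyl member; the acetyl member's is the lower by 1.4 kcal/mol.

The acetyl member comes to a barrier of 28.0 kcal/mol at ωB97M-V/def2-TZVP, the cyanomethyl member to one of 29.1 kcal/mol; between the two lies a gap of 1.1 kcal/mol, the acetyl member being the lower.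

From B3LYP-D3(BJ)/def2-SVP to ωB97M-V/def2-TZVP the acetyl member's barrier moves by +13.9 kcal/mol and the cyanomethyl member's by +13.6 kcal/mol; with its sign, as the cyanomethyl member's barrier less the acetyl member's, the gap reads +1.4 kcal/mol and then +1.1 kcal/mol: a move of 0.3 kcal/mol.

For the 438 pairs counted in this class, which 294 reactions make up, 13.9 kcal/mol is the median size of a barrier's move and 0.6 kcal/mol that of a gap's; eight of ten gaps move by 1.2 kcal/mol or less; where the gap is called at B3LYP-D3(BJ)/def2-SVP, in 266 pairs, the order holds at ωB97M-V/def2-TZVP in 229, turns in none and is too close to call in 37; this pair is among those counted.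

Should a further pair of this class come up, the gap at B3LYP-D3(BJ)/def2-SVP carries over to ωB97M-V/def2-TZVP as it is, within 1.2 kcal/mol in eight cases of ten; against a gap's 0.6 kcal/mol, a barrier's own median move is 13.9 kcal/mol: twice as much or more; how true either level is lies outside these numbers.

Here the gap moves by 0.3 kcal/mol, which is within the allowance of 1.2 kcal/mol; and the order stands: the lower barrier is the acetyl member's at B3LYP-D3(BJ)/def2-SVP and at ωB97M-V/def2-TZVP.

How often such an estimate holds was counted on some computed cases of the class; for further cases it may hold less often.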